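What barrier does this step have in two kinds of calculation, and what do I allow for on a next step of its kind?

Let us begin with what the drawing shows: `[H]/N=[C:9](/O)[CH2:5]/[C-:1]=[O+:3]/[H]>>[H]/N=[C:9](/O)[C:1]([OH:3])=[CH2:5]`. C9 bears a hydroxyl group and a doubly bonded nitrogen that carries one hydrogen, and its third bond runs to the methylene carbon C5. Next to C5 stands C1, drawn with a formal negative charge and with two neighbours, C5 and O3. O3 is doubly bonded to C1 and carries a hydrogen and a formal positive charge.

The class of this step gathers steps that start from one molecule, drawn from a public data set and recomputed alike, in each of which, as here, a carbon-carbon bond forms, a carbon-carbon bond breaks, a carbon-carbon single bond becomes a double bond and a carbon-oxygen double bond becomes a single bond. The sorting looks at the changing bonds and at which of them share an atom, at nothing beyond in the molecule; the members hold up to 10 non-hydrogen atoms.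

Now to the step itself. C9 changes its partner from C5 to C1: C9-C1 forms as a new bond, and C9-C5 breaks. C1-C5 rises to a double bond, and C1-O3 drops to a single bond. At the saddle point C9, C5 and C1 form a ring of three atoms, and O3 lies outside it. The product is neutral as drawn: O3 is now a hydroxyl group on C1, C1 also bears C9, and C5 is a terminal methylene.

Both barriers are electronic energies in the gas phase, counted from the minimum at the reactant end of the path, on geometries from B3LYP-D3(BJ)/def2-SVP. From B3LYP/def2-SVP to B3LYP-D3(BJ)/def2-SVP this step's barrier goes from 21.8 kcal/mol to 21.9 kcal/mol: by +0.1 kcal/mol. Over 62 steps of the class, computed alike, that change has a median of +0.1 kcal/mol; its middle eight tenths run from -0.1 kcal/mol to +0.5 kcal/mol: this step lies inside that span. +0.1 kcal/mol: so small is the class's median move between B3LYP/def2-SVP and B3LYP-D3(BJ)/def2-SVP; for a next step of this class computed alike the allowance is what matters, 0.4 kcal/mol around the barrier at B3LYP/def2-SVP with the median added; eight of ten or more of the counted steps lay inside. Left as it stands, this step's 21.8 kcal/mol at B3LYP/def2-SVP lies 0.1 kcal/mol from its barrier at B3LYP-D3(BJ)/def2-SVP; adding the median gives 21.9 kcal/mol and leaves 0.0 kcal/mol: within the allowance. This step is one of the 62 steps counted.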